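Start with what is drawn: `C/[N+:9]([CH2-:2])=[CH:7]/[C:6](C)=O.CCO[C:1]#[CH:8]>>CCO[C:1]1=[CH:8][C@H:7]([C:6](C)=O)[N:9](C)[CH2:2]1`. C7 bears the acetyl group through C6, and its neighbour N9 bears a methyl group and the formal positive charge. C2, the other neighbour of N9, is a methylene end with the formal negative charge. On the alkyne, C1 bears the ethoxy group and C8 bears hydrogen. Two bonds form, C7-C8 and C2-C1, the C7-N9 double bond becomes single, and the product is a five-membered ring with a double bond between C1 and C8.

The step drawn here, read from left to right, is a 1,3-dipolar cycloaddition of an azomethine ylide to an alkyne.

What could be said before any calculation? The forecaster reasoned that a reactive ylide and an electronically complementary partner should meet readily. It reasoned that an alkyne would be a somewhat less willing partner than an alkene. The forecaster expected a strongly downhill reaction because two new single bonds would replace one alkyne pi bond and the delocalized ylide.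

What kind of number can test the first of these thoughts? Energies are given in electronic energy at ωB97M-V/def2-TZVP//B3LYP-D3(BJ)/def2-SVP in the gas phase and a barrier is counted from the separated molecules, unless something else is named. For the saddle point itself, the calculation arrives at a barrier that comes to 5.8 kcal/mol in electronic energy above the separated molecules at ωB97M-V/def2-TZVP//B3LYP-D3(BJ)/def2-SVP in the gas phase. On the height of the climb, the blind forecast of 12.0 kcal/mol for the barrier in electronic energy above the separated molecules at ωB97M-V/def2-TZVP//B3LYP-D3(BJ)/def2-SVP in the gas phase lies 6.2 kcal/mol over the calculated value.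

Does a bare electronic energy say enough? The vibrations have to be asked about next. The first correction brings a barrier that comes to 6.5 kcal/mol in electronic energy with zero-point energy above the separated molecules at ωB97M-V/def2-TZVP//B3LYP-D3(BJ)/def2-SVP in the gas phase. Enthalpy comes next, with a barrier that comes to 6.3 kcal/mol in enthalpy above the separated molecules at ωB97M-V/def2-TZVP//B3LYP-D3(BJ)/def2-SVP in the gas phase. Free energy brings a barrier that comes to 18.7 kcal/mol in free energy (harmonic, 1 atm) above the separated molecules at ωB97M-V/def2-TZVP//B3LYP-D3(BJ)/def2-SVP in the gas phase.

What do the softest vibrations do to that figure? The treatment of low modes after Grimme gives each vibration an entropy between that of a harmonic oscillator and that of a free rotor, closer to the rotor the softer the vibration, and leaves zero-point energy and enthalpy harmonic. That treatment yields a barrier that comes to 19.7 kcal/mol in free energy (low modes after Grimme, 1 atm) above the separated molecules at ωB97M-V/def2-TZVP//B3LYP-D3(BJ)/def2-SVP in the gas phase.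

Does the standard state count as well? The harmonic treatment gives a barrier that comes to 16.8 kcal/mol in free energy (harmonic, 1 M) above the separated molecules at ωB97M-V/def2-TZVP//B3LYP-D3(BJ)/def2-SVP in the gas phase. The Grimme treatment gives a barrier that comes to 17.8 kcal/mol in free energy (low modes after Grimme, 1 M) above the separated molecules at ωB97M-V/def2-TZVP//B3LYP-D3(BJ)/def2-SVP in the gas phase.

How much rests on the method chosen for the energy? With the saddle point and the minima on both sides kept as optimised at B3LYP-D3(BJ)/def2-SVP, the barrier in electronic energy above the separated molecules in the gas phase comes to 2.9 kcal/mol at B3LYP-D3(BJ)/def2-SVP, 5.0 kcal/mol at M06-2X/6-311+G(d,p), 6.6 kcal/mol at M06-2X/def2-TZVP, 7.9 kcal/mol at ωB97X-D/def2-TZVP and 5.8 kcal/mol at ωB97M-V/def2-TZVP. Level by level, in electronic energy in the gas phase, the change from B3LYP-D3(BJ)/def2-SVP to M06-2X/6-311+G(d,p)//B3LYP-D3(BJ)/def2-SVP raises the barrier, counted from the separated molecules, by 2.1 kcal/mol. Likewise, in electronic energy in the gas phase, the change from B3LYP-D3(BJ)/def2-SVP to M06-2X/def2-TZVP//B3LYP-D3(BJ)/def2-SVP raises the barrier, counted from the separated molecules, by 3.7 kcal/mol. And in electronic energy in the gas phase, the change from B3LYP-D3(BJ)/def2-SVP to ωB97X-D/def2-TZVP//B3LYP-D3(BJ)/def2-SVP raises the barrier, counted from the separated molecules, by 5.0 kcal/mol.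

Where does the step lead? The path has a -64.4 kcal/mol reaction energy in electronic energy between the minima at the two ends of the path at B3LYP-D3(BJ)/def2-SVP in the gas phase. The same path has a -70.8 kcal/mol reaction energy in electronic energy between the minima at the two ends of the path at ωB97M-V/def2-TZVP//B3LYP-D3(BJ)/def2-SVP in the gas phase. The step delivers a -82.2 kcal/mol reaction energy in electronic energy between the separate, relaxed molecules of the two sides at ωB97M-V/def2-TZVP//B3LYP-D3(BJ)/def2-SVP in the gas phase. The blind forecast of -62.0 kcal/mol for the reaction energy in electronic energy between the separate, relaxed molecules of the two sides at ωB97M-V/def2-TZVP//B3LYP-D3(BJ)/def2-SVP in the gas phase lies 20.2 kcal/mol over the calculated value.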